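Student: When this four-membered lactam splits into two fragments, where along the path does each ring bond let go, and how high is the climb?

Start with what the drawing shows. The reactant `C=[C:2]1[C:1](=O)[NH:7][CH:5]1C` is a ring of four atoms: C1, C2, C5 and N7. C1 carries the carbonyl oxygen and is bonded to N7, which bears one hydrogen. C2 carries an exocyclic methylene group. C5 carries a methyl group and one hydrogen, and it sits between N7 and C2. The products are the imine `[H]/[N:7]=[CH:5]/C` and the cumulene `C=[C:2]=[C:1]=O`. To get there, C5-C2 breaks and N7-C1 breaks. No new bond forms between atoms that were apart. C5-N7 rises to a double bond in the imine, and C1-C2 rises to a double bond in the cumulene. The four reacting atoms are the ring itself, so the transition state is a ring of four atoms.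

What would one expect from the structures alone? The forecaster reasoned that the amide linkage N7-C1 has partial double-bond character from the nitrogen lone pair and should resist stretching. It reasoned that stretching C5-C2 would let C2 begin to build the cumulene, while the methyl group and the nitrogen lone pair would support C5. The forecaster therefore expected C5-C2 to change before N7-C1. It pictured a single transition state with two stages, with N7-C1 expected to finish in the second one. The forecaster thought that the cumulene product would be poorly stabilized, so the step should cost energy and the transition state should be late. It argued that a fully synchronous opening would be forbidden, so the barrier should be large, and it committed to a figure for it.

Now walk the path. Two conventions come before any number. For the energies, the level is B3LYP-D3(BJ)/def2-SVP in the gas phase and the energies are given in electronic energy, unless something else is named; a barrier is counted from the minimum at the reactant end of the path. For the bonds, the bond orders are of Wiberg's kind, in the IAO basis and the charges are IAO charges.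

Look at the two ring bonds partway up the climb, and compare their lengths with their bond orders: at 27% of the stretch of the path in which the bonds change the electronic energy at B3LYP-D3(BJ)/def2-SVP in the gas phase is 43.0 kcal/mol above the minimum at the reactant end of the path, with C5-C2 at 1.88 Å (bond order 0.82), N7-C1 at 1.58 Å (0.90).

Next, ask where the top of the climb lies. The calculation gives a 74.1 kcal/mol barrier in electronic energy above the minimum at the reactant end of the path at B3LYP-D3(BJ)/def2-SVP in the gas phase. A second functional on the same geometries gives a 75.5 kcal/mol barrier in electronic energy above the minimum at the reactant end of the path at ωB97M-V/def2-TZVP//B3LYP-D3(BJ)/def2-SVP in the gas phase. On the height, the blind forecast of 56.0 kcal/mol for the barrier in electronic energy above the minimum at the reactant end of the path at B3LYP-D3(BJ)/def2-SVP in the gas phase came out 18.1 kcal/mol too low.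

As for the location of that top, the transition state lies at 64% of the stretch of the path in which the bonds change. On this question, the blind forecast that the transition state would be late holds: judged by how far the bond changes have come, the transition state is late.

What about the two breaking bonds at that point? The calculation shows that at the transition state, N7-C1 and C5-C2 are about equally far along. Their midpoints can be read as well: C5-C2 reaches half of its change at 54% of the stretch of the path in which the bonds change, and N7-C1 reaches half of its change at 50% of that stretch. On the sequence, the blind forecast that C5-C2 would change before N7-C1 along the path stays open: the calculation does not settle it. On the form of the path, the forecast that the path would run in two stages does not hold: along the path the bonds change in one stage.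

Finally, look at the two fragments at the product end of the stretch, where the ring atoms stand apart: at 98% of the stretch of the path in which the bonds change the electronic energy at B3LYP-D3(BJ)/def2-SVP in the gas phase is 61.5 kcal/mol above the minimum at the reactant end of the path, with C5-C2 at 2.49 Å (bond order 0.06), N7-C1 at 2.34 Å (0.08).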